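The forecaster thought at once of an amine nitrogen reaching round to attack a carbon of its own chain. The open molecule is `[H]/N=C(\C=C\N)N(C)C`, and with labels on the reacting atoms it reads `[H]/N=[C:1](\[CH:3]=[CH:8]\N)[N:7](C)C`. N7 carries two methyl groups and is bonded to C1. C1 is bonded to C3, and C3 is drawn with a double bond to C8, the carbon that bears the amino group. In the step N7-C8 forms, so a ring of four atoms closes: C1, C3, C8 and N7. The product is `[H]/N=C1\[CH-][C@@H](N)[N+]1(C)C`, drawn with a positive charge on the ring nitrogen and a negative charge on the opposite ring carbon.

The forecaster reasoned that separating charges with no solvent around would be very costly. It thought the amino group on the attacked carbon would push electrons toward that carbon and so work against the attack. The forecaster argued that the attacking nitrogen would have to give up its conjugation with the imine carbon before it could act as a nucleophile. It reasoned that the negative charge would get only limited help from that same imine carbon. The forecaster concluded that the step should cost a great deal of energy and that the transition state should therefore lie late, looking like the closed ring. From a late transition state it expected the new bond to be stretched only moderately beyond a finished ammonium-type bond in a small ring. The forecaster reasoned that the barrier would have to pay for closing the small ring, for two lost conjugations and for the charge separation.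

Now the calculation. The path has a single stage, and the saddle point has a single imaginary frequency of 237i cm-1. The geometry there gives N7-C8 measuring 1.90 Å at the transition state, and the closed ring shows N7-C8 measuring 1.66 Å at the product end of the path. A word on definitions: bond orders are Wiberg bond orders in the IAO basis and charges are IAO charges, at B3LYP-D3(BJ)/def2-SVP. The calculation gives an N7-C8 bond order of 0.49 at the transition state, and N7-C8 has covered 68% of the way to its product bond order. Along the carbon chain it finds a C3-C8 bond order of 1.12 and a C1-C3 bond order of 1.34. For the charges, the open molecule has -0.20 e on N7 at the reactant end of the path and 0.00 e on C8. The saddle point has -0.09 e on N7 at the transition state and 0.13 e on C8.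

The next question is what this ring closure costs. For the energies, energies are given in electronic energy at ωB97M-V/def2-TZVP//B3LYP-D3(BJ)/def2-SVP in the gas phase, unless something else is named, and a barrier is counted from the minimum at the reactant end of the path. The calculation gives a reaction energy of 37.4 kcal/mol in electronic energy between the minima at the two ends of the path at ωB97M-V/def2-TZVP//B3LYP-D3(BJ)/def2-SVP in the gas phase. Across the three methods, the same saddle point gives a barrier in electronic energy above the minimum at the reactant end of the path in the gas phase of 41.6 kcal/mol at B3LYP-D3(BJ)/def2-SVP, 41.8 kcal/mol at M06-2X/def2-TZVP and 41.1 kcal/mol at ωB97M-V/def2-TZVP.

That leaves the three guesses, one at a time. On the place of the saddle point along the path: the blind forecast that the transition state would be late holds: the saddle point is late. On the new bond: the blind forecast of 1.72 Å for N7-C8 at the transition state came out 0.18 Å too short. On the height of the climb: the blind forecast of 44.0 kcal/mol for the barrier in electronic energy above the minimum at the reactant end of the path at ωB97M-V/def2-TZVP//B3LYP-D3(BJ)/def2-SVP in the gas phase came out 2.9 kcal/mol too high.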